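The forecaster could see the two drawn structures, the list of bonds that change, the method and the medium; no length, no bond order and no energy from the calculation was available to it. The reactant `C[O:9][C:1](/[N:8]=[N:6]\O)=[CH2:7]` carries a methoxy group on C1, which is doubly bonded to the terminal methylene carbon C7 and singly bonded to N8 of an azo unit that ends in a hydroxy group on N6. In the product `C[O:9][CH2:7][C-:1]=[N+:8]=[N:6]O` the methoxy oxygen O9 stands on C7, C1 bears a formal negative charge and N8 a formal positive charge. As drawn, C7-O9 forms and C1-O9 breaks, C1-C7 drops to a single bond, and C1-N8 rises to a double bond. O9, C1 and C7 make up a three-membered ring at the transition state, while the nitrogen atoms lie outside that ring.

The forecaster reasoned that a neutral shift of an alkoxy group across an alkene should be intrinsically difficult, and that the conjugation of the oxygen with the alkene would be given up on the way. It thought that the azo group would help by taking up the negative charge developing on C1. The forecaster judged that the charge-separated product should lie above the neutral reactant, and it inferred that the transition state should look like the product. O9 was expected to be already close to C7, with C1-O9 expected to be considerably stretched. The barrier was expected to be high for a thermal step.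

The geometry of the saddle point comes before any energy. The optimised structure has a C7-O9 distance of 1.75 Å at the transition state, set against a C7-O9 distance of 1.40 Å at the product end of the path. For this new bond, the blind forecast of 1.88 Å for C7-O9 at the transition state was 0.13 Å too long, which counts as a hit. The bond that is given up starts from a C1-O9 distance of 1.35 Å at the reactant end of the path and stands at a C1-O9 distance of 1.51 Å at the transition state. The forecast of 1.98 Å for C1-O9 was 0.47 Å too long.

How far each bond has come is read from bond orders; by bond order is meant the Wiberg bond order in the IAO basis, by charge the IAO charge, at B3LYP-D3(BJ)/def2-SVP. The calculation finds that C7-O9 has covered 60% of the way to its product bond order at the transition state, whereas C1-O9 has covered 28% of the way to its product bond order. Across both, on average the two forming and breaking bonds stand at 44% of their change in bond order. On the place of the saddle point along the path, the blind forecast that the transition state would be late does not hold: this is a central transition state.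

The height of the saddle point remains. For the energies, barriers are counted from the minimum at the reactant end of the path; unless something else is named they are given in electronic energy, in the gas phase, at M06-2X/def2-TZVP//B3LYP-D3(BJ)/def2-SVP. The climb from reactant to saddle point amounts to a barrier in electronic energy above the minimum at the reactant end of the path at M06-2X/def2-TZVP//B3LYP-D3(BJ)/def2-SVP in the gas phase that comes to 86.1 kcal/mol. Against that value, the blind forecast of 46.0 kcal/mol for the barrier in electronic energy above the minimum at the reactant end of the path at M06-2X/def2-TZVP//B3LYP-D3(BJ)/def2-SVP in the gas phase was 40.1 kcal/mol too low.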